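`FC[C:4]#[CH:3].C[BH:8]C`

A fluoromethyl group sits on C4 of the alkyne and a hydrogen on its terminal carbon C3, while B8 of the borane carries two methyl groups and H8: `FC[C:4]#[CH:3].C[BH:8]C>>C[B:8](C)[C:4](CF)=[CH2:3]`. As drawn, from left to right, this step is a hydroboration of an alkyne by a free monomeric borane, boron and hydrogen adding to one side over four centres. The left side holds two molecules: the terminal alkyne `[CH:3]#[C:4]CF` and dimethylborane `C[BH:8]C`. The right side holds one molecule, the alkenylborane `[CH2:3]=[C:4](CF)[B:8](C)C`. New on the product side are C4-B8, which joins boron to the internal alkyne carbon, and C3-H8, which gives the terminal carbon its second hydrogen. Gone is B8-H8, as H8 passes from boron to C3. The link between C4 and C3, triple in the alkyne, is drawn double in the product. In the alkenylborane, C3 is a methylene end of the alkene, and C4 bears boron, the fluoromethyl group and the double bond, with no hydrogen on it. B8 is bound there to C4 and to the two methyl carbons. A reaction energy is the difference between the separate, relaxed molecules of the two sides; both levels are run on one set of geometries, from B3LYP-D3(BJ)/def2-SVP; all energies are electronic energies in the gas phase. This step's reaction energy is -56.7 kcal/mol at B3LYP-D3(BJ)/def2-SVP and -51.8 kcal/mol at B3LYP-D3(BJ)/def2-TZVP; the shift is +4.9 kcal/mol. In this class, with 104 steps counted, shifts run from +4.0 kcal/mol to +5.3 kcal/mol in eight cases of ten, with a median of +4.4 kcal/mol; this step is among those counted and lies inside that span. With a further step of this class in hand, the estimate of the reaction energy at B3LYP-D3(BJ)/def2-TZVP is the value at B3LYP-D3(BJ)/def2-SVP plus 4.4 kcal/mol, allowing 0.9 kcal/mol, that span's farthest reach from its median; the margin tells how well the one level can stand in for the other in this class, not how accurate either is. This step by the rule: -56.7 kcal/mol plus 4.4 kcal/mol comes to -52.3 kcal/mol; the calculation at B3LYP-D3(BJ)/def2-TZVP has -51.8 kcal/mol, a gap of 0.5 kcal/mol, inside the margin.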